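`C/[N:3]=[N+:2](\C)[N-:7]C(=O)CC#N.FC(F)[C:1]#[CH:4]>>C[N:3]1[N:2](C)[N:7](C(=O)CC#N)[C:1](C(F)F)=[CH:4]1`

`C/[N:3]=[N+:2](\C)[N-:7]C(=O)CC#N.C[C:1]#[CH:4]>>C[N:3]1[N:2](C)[N:7](C(=O)CC#N)[C:1](C)=[CH:4]1`

The pair shown is made of two reactions of a single class: from left to right as drawn, a 1,3-dipolar cycloaddition of an azimine to an alkyne each time.

Both reactions start from one and the same azimine, a chain of three nitrogens. N3 carries a methyl group and is double-bonded to N2; N2 carries another methyl group and a formal plus charge; N7 carries a formal minus charge and the cyanoacetyl group. The other molecule on the left-hand side is a terminal alkyne, with C1 and C4 joined by the triple bond and a hydrogen on C4. The right-hand side of each reaction holds one neutral molecule, a five-membered ring made of N3, N2, N7, C1 and C4. Two bonds are new there: N3-C4 and N7-C1. N3-N2 drops to a single bond, and C4-C1, a triple bond on the left-hand side, is a double bond in the ring. No bond between these atoms is gone altogether. The one group that is changed stands on C1: a difluoromethyl group in the difluoromethyl member, a methyl group in the methyl member. On the left-hand side it is attached to the alkyne carbon C1. On the right-hand side it is attached to the ring carbon C1, which is bonded to N7. On both sides, then, the changed group sits directly on an atom whose bonds change.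

The four reaction energies are electronic energies, computed at B3LYP-D3(BJ)/def2-SVP; lower means further towards the negative; at 1.0 kcal/mol or less apart, two reaction energies are too close to call; the four numbers rest on the structures optimised in the gas phase; right-hand side less left-hand side, taken between the separate, relaxed molecules of the two sides: that is either member's reaction energy.

The difluoromethyl member has a reaction energy of -67.4 kcal/mol in the gas phase, the methyl member one of -61.9 kcal/mol; the two differ by 5.5 kcal/mol, with the difluoromethyl member the lower.

The reaction energies in a conductor-like polarizable continuum model of toluene are -64.2 kcal/mol (the difluoromethyl member) and -58.4 kcal/mol (the methyl member); the difference comes to 5.8 kcal/mol, and the lower value belongs to the difluoromethyl member.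

The methyl member's reaction energy less the difluoromethyl member's equals the energy of an exchange on paper, in which the methyl member's reaction runs forwards and the difluoromethyl member's backwards.

The step from the gas phase to the conductor-like model of toluene changes the reaction energy of the difluoromethyl member by +3.2 kcal/mol and that of the methyl member by +3.5 kcal/mol; with its sign, the difference is +5.5 kcal/mol before and +5.8 kcal/mol after the change, 0.3 kcal/mol apart.

Within the class (570 counted pairs from 377 reactions), one reaction energy shifts by 3.7 kcal/mol and a pair's difference by 0.8 kcal/mol (median sizes); in eight pairs out of ten the difference changes by 1.7 kcal/mol at most; ranking is possible in the gas phase for 447 pairs: in the conductor-like model of toluene the ranking comes out the same in 423, opposite in none, too close to call in 24; that count includes this pair.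

Given a further pair from this class, the difference in the gas phase serves as the estimate in the conductor-like model of toluene, to within 1.7 kcal/mol eight times out of ten; of the 447 ranked pairs the ranking survives in 423; the 0.8 kcal/mol of a difference compares with 3.7 kcal/mol for a reaction energy on its own: at least double; the accuracy of the continuum model is not what these counts test.

This pair's own difference changes by 0.3 kcal/mol between the two settings, within the rule's 1.7 kcal/mol; the ranking is the same both times: the difluoromethyl member lies lower in the gas phase and in the conductor-like model of toluene.

How often such an estimate holds was counted on some computed cases of the class; for further cases it may hold less often.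

With the geometries unchanged, a better level, ωB97M-V/def2-TZVP, gives gas-phase reaction energies of -64.9 kcal/mol for the difluoromethyl member and -60.6 kcal/mol for the methyl member.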